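I start with the drawing: `COC(=O)[C:8]#[N+:2][S-:4].Fc1cc(F)cc([C:7]#[N:5])c1>>COC(=O)[c:8]1[n:2][s:4][c:7](-c2cc(F)cc(F)c2)[n:5]1`. C8 carries the ester group and is triple-bonded to N2. N2 has a positive formal charge and bears S4, which has a negative formal charge. So the ester group stands directly on one reacting end, and the sulfur end has no substituent. In the other molecule, C7 carries a phenyl ring with two fluorines, each meta to C7, and is triple-bonded to N5. N5 bears nothing else.

Now the bonds. C8-N5 forms. S4-C7 forms. N2 and S4 stay bonded, so the ring of the product runs C8, N2, S4, C7, N5. I have the connectivity and I move on.

The step drawn here, read from left to right, is a 1,3-dipolar cycloaddition of a nitrile sulfide to a cyano group.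

How high is the saddle point on the way to that ring? And what happens to the number when I change the kind of energy I quote? I take these in order.

I need a convention before any value. Here it is: here the level is ωB97M-V/def2-TZVP//B3LYP-D3(BJ)/def2-SVP in the gas phase, energies are told in electronic energy and a barrier is measured from the separated molecules, save where something else is named. On that footing, the saddle point carries an 8.2 kcal/mol barrier above the separated molecules, in electronic energy at ωB97M-V/def2-TZVP//B3LYP-D3(BJ)/def2-SVP in the gas phase. That is my starting value.

Now I add zero-point energy. The calculation yields an 8.6 kcal/mol barrier above the separated molecules, in electronic energy with zero-point energy at ωB97M-V/def2-TZVP//B3LYP-D3(BJ)/def2-SVP in the gas phase. Going from electronic energy to electronic energy with zero-point energy at B3LYP-D3(BJ)/def2-SVP in the gas phase moves the barrier, counted from the separated molecules, by 0.4 kcal/mol: the two values count as about the same.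

Enthalpy is my next stop. Here the step shows an 8.5 kcal/mol barrier above the separated molecules, in enthalpy at ωB97M-V/def2-TZVP//B3LYP-D3(BJ)/def2-SVP in the gas phase. Going from electronic energy to enthalpy at B3LYP-D3(BJ)/def2-SVP in the gas phase moves the barrier, counted from the separated molecules, by 0.3 kcal/mol: the two values count as about the same.

Free energy comes next, with every vibration treated as harmonic. I write down a 20.0 kcal/mol barrier above the separated molecules, in free energy (harmonic, 1 atm) at ωB97M-V/def2-TZVP//B3LYP-D3(BJ)/def2-SVP in the gas phase. Going from electronic energy to free energy (harmonic, 1 atm) at B3LYP-D3(BJ)/def2-SVP in the gas phase raises the barrier, counted from the separated molecules, by 11.8 kcal/mol.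

Then the low modes. The treatment after Grimme gives each vibration an entropy between that of a harmonic oscillator and that of a free rotor, closer to the rotor the softer the vibration, while zero-point energy and enthalpy stay harmonic. With that treatment I note a 21.8 kcal/mol barrier above the separated molecules, in free energy (low modes after Grimme, 1 atm) at ωB97M-V/def2-TZVP//B3LYP-D3(BJ)/def2-SVP in the gas phase.

One change remains, the standard state. The harmonic treatment now gives an 18.1 kcal/mol barrier above the separated molecules, in free energy (harmonic, 1 M) at ωB97M-V/def2-TZVP//B3LYP-D3(BJ)/def2-SVP in the gas phase. The Grimme treatment now gives a 19.9 kcal/mol barrier above the separated molecules, in free energy (low modes after Grimme, 1 M) at ωB97M-V/def2-TZVP//B3LYP-D3(BJ)/def2-SVP in the gas phase.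

That settles the barrier, so I turn to where the step leads. The step shows a reaction energy of -46.9 kcal/mol between the minima at the two ends of the path, in electronic energy at B3LYP-D3(BJ)/def2-SVP in the gas phase. The step has a reaction energy of -55.2 kcal/mol between the minima at the two ends of the path, in electronic energy at ωB97M-V/def2-TZVP//B3LYP-D3(BJ)/def2-SVP in the gas phase.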